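In the reaction `C1CC([C@@H]2C[C@@H:8]3[N:6]=[N:3][C@H:7]2[CH:5]=[N:9]3)C1>>C1CC([C@@H]2C[CH:8]=[N:9][CH:5]=[CH:7]2)C1.[N:3]#[N:6]`, the bonds that have to break are C7-N3 and N6-C8, and the other changes lie between atoms already bonded. The step drawn here, read from left to right, is a retro-Diels-Alder loss of dinitrogen from the bridged adduct of an azine and an alkene or allene. The reactant `[CH:5]1=[N:9][C@@H:8]2C[C@@H](C3CCC3)[C@H:7]1[N:3]=[N:6]2` is a bridged bicycle with C7 and C8 as bridgeheads, each bearing one hydrogen. Three two-atom bridges join them, and any two of these close a six-membered ring. N3 and N6 form one bridge, with N3 on C7, N6 on C8 and N3-N6 drawn double. C5 and N9 form another, with C5 on C7, N9 on C8 and N9-C5 drawn double; C5 bears one hydrogen. The remaining bridge is a methylene group on C8 and, on C7, a ring carbon bearing one hydrogen and a cyclobutyl group. N3-N6 rises to a triple bond. This pair of atoms leaves as dinitrogen, `N#N`. In the six-membered ring of `[CH:5]1=[CH:7][C@H](C2CCC2)C[CH:8]=[N:9]1`, C7-C5 and C8-N9 are the new double bonds, and N9-C5 is the single bond between them. C7 and C5 are now alkene carbons with one hydrogen each, and C8 is an imine carbon with one hydrogen. In this class one molecule passes through the saddle point; level, geometries and harmonic frequencies: B3LYP-D3(BJ)/def2-SVP, gas phase; both barriers count from the reactant at its lowest located minimum. Zero-point energy is what a molecule's vibrations keep at absolute zero; a barrier takes in its change from starting point to saddle point. The correction of -2.1 kcal/mol carries this step's electronic barrier, 8.4 kcal/mol, to the barrier with zero-point energy, 6.3 kcal/mol. Four in five of 562 counted steps of the class show a correction from -2.0 kcal/mol to -1.7 kcal/mol, median -1.9 kcal/mol; this step's correction lies under that range. The class's lesson for a further step: electronic barrier less 1.9 kcal/mol for the barrier with zero-point energy; a margin of 0.2 kcal/mol covered at least four in five counted steps. What the median correction gives here, 6.5 kcal/mol, misses the computed 6.3 kcal/mol by 0.2 kcal/mol: inside the margin; the margin is the longer of that range's two sides from the median, so a step beyond the end nearer the median can still lie inside it.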